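Exam question: follow the reaction below along its path, from the separate structures to the ring, and state where its transition state lies and how high its barrier is.

Answer. At the reactant end the two molecules stand as drawn, with every bond still in its starting form: `C/[N+:4]([O-:5])=[CH:6]/c1cccc(Cl)c1.N#CC[C:7]#[CH:1]>>C[N:4]1[O:5][CH:1]=[C:7](CC#N)[C@H:6]1c1cccc(Cl)c1`.

The step drawn here, read from left to right, is a 1,3-dipolar cycloaddition of a nitrone to an alkyne.

Take the left-hand molecule. N4 has a formal positive charge and O5, bonded to it, a formal negative charge. N4 also bears a methyl group and is joined by a double bond to C6. C6 carries one hydrogen and a phenyl ring with chlorine in the meta position. Now take the right-hand molecule. C7-C1 is a triple bond at the end of the chain: C1 carries one hydrogen, and C7 carries a methylene group that leads on to the cyano group.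

Reading across the arrow, two bonds form, C6-C7 and O5-C1. C6, C7, C1, O5 and N4 make a five-membered ring in the drawn product, and that ring has no formal charges left on it. C6-N4 drops to a single bond. C7-C1 is drawn as a triple bond on the left and as a double bond in the ring on the right. C6 ends up with four different groups on it: N4, C7, the hydrogen and the aryl ring.

To follow the path, two conventions are needed. For the path, energies are given in electronic energy at B3LYP-D3(BJ)/def2-SVP in the gas phase and a barrier is counted from the complex of the two partners, unless something else is named. The bond orders are of Wiberg's kind, in the IAO basis and the charges are IAO charges.

The atoms to watch are C6 and C7 in one pair and O5 and C1 in the other. 4% of the way along the stretch of the path in which the bonds change, the electronic energy at B3LYP-D3(BJ)/def2-SVP in the gas phase lies 8.9 kcal/mol above the complex of the two partners; C6-C7 measures 2.68 Å (bond order 0.05), O5-C1 measures 2.38 Å (0.08).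

Where does the transition state lie? 42% of the stretch of the path in which the bonds change lies before the transition state.

How high is that transition state? The calculation gives an 18.9 kcal/mol barrier at B3LYP-D3(BJ)/def2-SVP in the gas phase, in electronic energy, above the complex of the two partners. Beside it stands a 21.3 kcal/mol barrier at ωB97M-V/def2-TZVP//B3LYP-D3(BJ)/def2-SVP in the gas phase, in electronic energy, above the complex of the two partners.

How far along are the two forming bonds at the transition state? At the transition state the two forming bonds stand, on average, at 33% of their change in bond order; under 40% counts as early and over 60% as late, so it is early; the per cent of the stretch measures something else, the place on the way.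

N4, O5, C1, C7 and C6 are the five atoms of the ring at the transition state. The path runs in one stage.

Return now to the atoms of C6-C7 and O5-C1. 98% of the way along the stretch of the path in which the bonds change, the electronic energy at B3LYP-D3(BJ)/def2-SVP in the gas phase lies 26.8 kcal/mol below the complex of the two partners; C6-C7 measures 1.60 Å (bond order 0.92), O5-C1 measures 1.42 Å (1.02). At 98% of that stretch the path is not yet at its end: the energy there lies 10.5 kcal/mol above the minimum at the product end of the path. The step as drawn carries a -37.3 kcal/mol reaction energy at B3LYP-D3(BJ)/def2-SVP in the gas phase, in electronic energy, between the minima at the two ends of the path.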